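Read from the drawn structures, the five-membered ring of `Br[c:6]1[cH:5][cH:1]o[cH:8]1` carries a bromine on C6, while C1 and C8 are the two ring carbons bonded to the ring oxygen, each bearing one hydrogen. C5, also with one hydrogen, links C1 to C6. In `COC(=O)[CH:4]=[CH2:3]` the methyl ester group sits on C4, and C3 is the unsubstituted methylene end of the double bond. The product `COC(=O)[C@@H:4]1[C@@H:1]2O[C@@H:8]([C:6](Br)=[CH:5]2)[CH2:3]1` shows what has to happen. C1-C4 forms and C8-C3 forms, so the ester-bearing carbon ends up next to the bridgehead remote from the bromine, and the methylene carbon next to C8, the neighbour of the brominated C6. C4-C3 drops to a single bond. Within the former ring, C1-C5 drops to a single bond, C6-C8 drops to a single bond, and C5-C6 rises to a double bond, with the bromine still on C6. The oxygen stays joined to C1 and C8 and becomes the bridge of the bicyclic product.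

At the saddle point the reacting atoms form a ring of six atoms, and the arrangement located is the exo one, with the acrylate s-cis. Two questions are then open. How high does this saddle point lie above the two molecules? And how far does the answer depend on the level at which the energy is evaluated, when the structures themselves are left untouched?

The convention comes before any number: the level is B3LYP-D3(BJ)/def2-SVP in the gas phase and the energies are given in electronic energy, unless something else is named; a barrier is counted from the separated molecules. For the step at the geometry's own level, the calculation gives a barrier in electronic energy above the separated molecules at B3LYP-D3(BJ)/def2-SVP in the gas phase that comes to 13.5 kcal/mol. The accompanying energy change is a reaction energy of -12.7 kcal/mol in electronic energy between the separate, relaxed molecules of the two sides at B3LYP-D3(BJ)/def2-SVP in the gas phase.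

What is the share of the dispersion term in this barrier? Here, at B3LYP-D3(BJ)/def2-SVP, in electronic energy, the D3(BJ) dispersion term lowers the barrier, counted from the separated molecules, by 8.3 kcal/mol. With that term left out, single points on the same geometries yield a barrier in electronic energy above the separated molecules at B3LYP/def2-SVP//B3LYP-D3(BJ)/def2-SVP in the gas phase that comes to 21.8 kcal/mol, along with a reaction energy of -5.1 kcal/mol in electronic energy between the separate, relaxed molecules of the two sides at B3LYP/def2-SVP//B3LYP-D3(BJ)/def2-SVP in the gas phase.

With the other basis set, single points on the same geometries return a barrier in electronic energy above the separated molecules at B3LYP/6-31G(d)//B3LYP-D3(BJ)/def2-SVP in the gas phase that comes to 21.1 kcal/mol. As for the shift, going from B3LYP-D3(BJ)/def2-SVP to B3LYP/6-31G(d)//B3LYP-D3(BJ)/def2-SVP, in electronic energy in the gas phase, raises the barrier, counted from the separated molecules, by 7.6 kcal/mol. On the product side this level has a reaction energy of -7.0 kcal/mol in electronic energy between the separate, relaxed molecules of the two sides at B3LYP/6-31G(d)//B3LYP-D3(BJ)/def2-SVP in the gas phase.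

Two further levels remain, both with the basis set of the optimisation. One of them leads to a barrier in electronic energy above the separated molecules at PBE0-D3(BJ)/def2-SVP//B3LYP-D3(BJ)/def2-SVP in the gas phase that comes to 9.8 kcal/mol, and going from B3LYP-D3(BJ)/def2-SVP to PBE0-D3(BJ)/def2-SVP//B3LYP-D3(BJ)/def2-SVP, in electronic energy in the gas phase, lowers the barrier, counted from the separated molecules, by 3.7 kcal/mol. Its value for the overall change is a reaction energy of -22.0 kcal/mol in electronic energy between the separate, relaxed molecules of the two sides at PBE0-D3(BJ)/def2-SVP//B3LYP-D3(BJ)/def2-SVP in the gas phase. The other level, again on the same geometries, results in a barrier in electronic energy above the separated molecules at ωB97X-D/def2-SVP//B3LYP-D3(BJ)/def2-SVP in the gas phase that comes to 16.2 kcal/mol, paired with a reaction energy of -18.3 kcal/mol in electronic energy between the separate, relaxed molecules of the two sides at ωB97X-D/def2-SVP//B3LYP-D3(BJ)/def2-SVP in the gas phase. Against the geometry's own level, going from B3LYP-D3(BJ)/def2-SVP to ωB97X-D/def2-SVP//B3LYP-D3(BJ)/def2-SVP, in electronic energy in the gas phase, raises the barrier, counted from the separated molecules, by 2.7 kcal/mol.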